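`O=C[C@@H]1[C@@H](C(F)(F)F)[C@H:8]2[CH:2]=[N:1][C@@H:9]1[N:3]=[N:4]2>>O=C[C@@H]1[C@@H](C(F)(F)F)[CH:8]=[CH:2][N:1]=[CH:9]1.[N:4]#[N:3]`

`CC[C@@H]1[C@@H](C=O)[C@H:9]2[N:3]=[N:4][C@@H:8]1[CH:2]=[N:1]2>>CC[C@@H]1[C@@H](C=O)[CH:9]=[N:1][CH:2]=[CH:8]1.[N:4]#[N:3]`

The two reactions shown share their class: either one, taken from left to right as drawn, is a retro-Diels-Alder loss of dinitrogen from the bridged adduct of an azine and an alkene or allene.

Same in both: the left-hand side is one bridged bicycle, with C8 and C9 as its bridgeheads and three two-atom bridges between them. One bridge is N3 and N4, doubly bonded to each other; one is C2 and N1, also doubly bonded; the third is two saturated ring carbons, the one attached to C9 bearing a formyl group. The right-hand side has two molecules: dinitrogen, made of N3 and N4, and a six-membered ring holding N1, C2, C8, C9 and those two saturated carbons. Between the sides, C8-N4 breaks and N3-C9 breaks. C8-C2 rises to a double bond, C9-N1 rises to a double bond, and N1-C2 drops to a single bond; N4-N3 ends as the triple bond of dinitrogen. The changed group stands on the saturated ring carbon bonded to C8. The trifluoromethyl member has a trifluoromethyl group there, the ethyl member an ethyl group. So on each side the group is on a neighbour of C8, one of the atoms whose bonds change.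

Reactants and products keep the structures optimised at B3LYP-D3(BJ)/def2-SVP, at whichever level their energy is computed; only the level changes; the reaction energies stay electronic and in the gas phase; reaction energies are ranked with their signs, the more negative being the lower, and not ranked at 1.0 kcal/mol or less apart; for both members the reaction energy is taken between the separate, relaxed molecules of the two sides, right-hand side less left-hand side.

The trifluoromethyl member has a reaction energy of -30.7 kcal/mol at B3LYP-D3(BJ)/def2-SVP, the ethyl member one of -28.3 kcal/mol; the two differ by 2.4 kcal/mol, with the trifluoromethyl member the lower.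

The reaction energies at B3LYP-D3(BJ)/def2-TZVP are -36.9 kcal/mol (the trifluoromethyl member) and -34.0 kcal/mol (the ethyl member); the two differ by 2.9 kcal/mol, with the trifluoromethyl member the lower.

Subtracting the trifluoromethyl member's reaction energy from the ethyl member's gives the energy of a formal exchange: the ethyl member's reaction forwards, the trifluoromethyl member's backwards.

From B3LYP-D3(BJ)/def2-SVP to B3LYP-D3(BJ)/def2-TZVP, -6.2 kcal/mol is the shift of the trifluoromethyl member's reaction energy and -5.7 kcal/mol that of the ethyl member's; the difference was +2.4 kcal/mol and becomes +2.9 kcal/mol: a change of 0.5 kcal/mol.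

In this class, where 416 pairs of 385 reactions are counted, signs aside, the median is 5.7 kcal/mol for a reaction energy's shift and 0.2 kcal/mol for a difference's change, and 0.5 kcal/mol bounds the change in eight pairs out of ten; a lower member is named at B3LYP-D3(BJ)/def2-SVP in 191 pairs; at B3LYP-D3(BJ)/def2-TZVP that member stays lower in 182, gives way in none, and the call is too close in 9; this pair was itself counted for the class.

If a pair is a new one of this class, the difference at B3LYP-D3(BJ)/def2-TZVP can be put equal to the one at B3LYP-D3(BJ)/def2-SVP, a rule that is off by 0.5 kcal/mol or less eight times out of ten; the ranking is kept in 182 of 191 ranked pairs; one reaction energy alone shifts by 5.7 kcal/mol in the median, at least double the 0.2 kcal/mol of a difference; the 0.5 kcal/mol reflects how the differences scatter, not how accurate either level is.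

Held against that rule, this pair's difference changes by 0.5 kcal/mol, within the rule's 0.5 kcal/mol; at B3LYP-D3(BJ)/def2-SVP as at B3LYP-D3(BJ)/def2-TZVP, the lower reaction energy belongs to the trifluoromethyl member.

How often such an estimate holds was counted on some computed cases of the class; for further cases it may hold less often.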